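I start with what sits on the reacting atoms. In `C[C:9]#[N+:5][S-:2]`, C9 carries a methyl group, and S2, at the other end of the chain, carries no group at all. In `COC[CH:1]=[C:3](C)C`, C3 carries two methyl groups, and C1 carries one hydrogen and a methoxymethyl group. Now the whole step: `C[C:9]#[N+:5][S-:2].COC[CH:1]=[C:3](C)C>>COC[C@@H:1]1[S:2][N:5]=[C:9](C)[C:3]1(C)C`.

As drawn, from left to right, this step is a 1,3-dipolar cycloaddition of a nitrile sulfide to an alkene.

I read off the changes. Two bonds form: C9-C3 and S2-C1. C3-C1 drops to a single bond, and C9-N5 drops from a triple to a double bond. The product holds a ring of five atoms.

That settles the structures, and the questions come next. How high is the barrier? Does the number move with the kind of energy? From where do I count it? I take them in that order.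

I need a convention now: unless something else is named, an energy here is an electronic energy at ωB97M-V/def2-TZVP on geometries from B3LYP-D3(BJ)/def2-SVP in the gas phase, and a barrier is counted from the separated molecules. I begin with the bare electronic energy, and here the calculation finds a barrier in electronic energy above the separated molecules at ωB97M-V/def2-TZVP//B3LYP-D3(BJ)/def2-SVP in the gas phase that comes to 12.6 kcal/mol.

What happens once zero-point energy enters? The step then has a barrier in electronic energy with zero-point energy above the separated molecules at ωB97M-V/def2-TZVP//B3LYP-D3(BJ)/def2-SVP in the gas phase that comes to 13.8 kcal/mol.

The enthalpy of activation is the enthalpy of the saddle point minus the enthalpy of the starting point. For this step I write down a barrier in enthalpy above the separated molecules at ωB97M-V/def2-TZVP//B3LYP-D3(BJ)/def2-SVP in the gas phase that comes to 13.2 kcal/mol.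

Now free energy. I note a barrier in free energy (harmonic, 1 atm) above the separated molecules at ωB97M-V/def2-TZVP//B3LYP-D3(BJ)/def2-SVP in the gas phase that comes to 26.3 kcal/mol.

I change the treatment of the low modes. The step has a barrier in free energy (low modes after Grimme, 1 atm) above the separated molecules at ωB97M-V/def2-TZVP//B3LYP-D3(BJ)/def2-SVP in the gas phase that comes to 26.5 kcal/mol.

The standard state is the last thing I change. With the harmonic treatment I get a barrier in free energy (harmonic, 1 M) above the separated molecules at ωB97M-V/def2-TZVP//B3LYP-D3(BJ)/def2-SVP in the gas phase that comes to 24.4 kcal/mol. With the Grimme treatment I get a barrier in free energy (low modes after Grimme, 1 M) above the separated molecules at ωB97M-V/def2-TZVP//B3LYP-D3(BJ)/def2-SVP in the gas phase that comes to 24.6 kcal/mol.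

All of these count from the separated molecules. The two partners also form a complex, and that gives me a second zero. What does the climb look like from there? In electronic energy I have a barrier in electronic energy above the complex of the two partners at ωB97M-V/def2-TZVP//B3LYP-D3(BJ)/def2-SVP in the gas phase that comes to 16.9 kcal/mol. In free energy I have a barrier in free energy (low modes after Grimme, 1 atm) above the complex of the two partners at ωB97M-V/def2-TZVP//B3LYP-D3(BJ)/def2-SVP in the gas phase that comes to 19.1 kcal/mol.

How far apart do the two zeros lie? Counted from the complex of the two partners the barrier in electronic energy at B3LYP-D3(BJ)/def2-SVP in the gas phase is 6.8 kcal/mol higher than counted from the separated molecules. Keep basis-set superposition in mind: with a double-zeta basis, partners that sit close use each other's basis functions, so the complex and the saddle point both come out a few kcal/mol too low relative to the separated molecules.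

Where does the step lead? The step shows a -44.9 kcal/mol reaction energy in electronic energy between the minima at the two ends of the path at ωB97M-V/def2-TZVP//B3LYP-D3(BJ)/def2-SVP in the gas phase. The path shows a -35.0 kcal/mol reaction energy in electronic energy between the minima at the two ends of the path at B3LYP-D3(BJ)/def2-SVP in the gas phase.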